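`C/[N:4]=[N+:5](\C)[N-:8]C(=O)C(F)(F)F.CC(C)[C:1]#[CH:3]>>CC(C)[C:1]1=[CH:3][N:4](C)[N:5](C)[N:8]1C(=O)C(F)(F)F`

`C/[N:4]=[N+:5](\C)[N-:8]C(=O)C(F)(F)F.COC[C:1]#[CH:3]>>COC[C:1]1=[CH:3][N:4](C)[N:5](C)[N:8]1C(=O)C(F)(F)F`

Taken from left to right as drawn, each of the two reactions is a 1,3-dipolar cycloaddition of an azimine to an alkyne.

One thing differs between the two drawings: the group on C1 of the alkyne, an isopropyl group in the isopropyl member and a methoxymethyl group in the methoxymethyl member. On the left-hand side of each reaction stand two molecules, that alkyne and the azimine. The alkyne has its triple bond between C1 and C3, and C3 carries the terminal hydrogen. The azimine is a chain of three nitrogens, N4, N5 and N8: N4 and N5 each carry a methyl group, N8 carries the trifluoroacetyl group, and the drawing puts a plus charge on N5 and a minus charge on N8. On the right-hand side of each reaction stands one molecule, a five-membered ring of C1, C3, N4, N5 and N8, with the formal charges gone. It has two bonds that the left-hand side lacks: N4-C3 and N8-C1. The double bond N4-N5 drops to a single bond, and C3-C1, drawn triple on the left, is a double bond in the ring. The changed group sits directly on C1, one of the atoms whose bonds change, on both sides: on the left at the end of the triple bond, on the right on the ring carbon that carries the new bond to N8. In the isopropyl member C1 is joined to the central carbon of the group, which carries two methyl groups. In the methoxymethyl member C1 is joined to a methylene carbon, and the oxygen, with its methyl group, stands on that methylene carbon.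

The same structures, optimised at B3LYP-D3(BJ)/def2-SVP, are used for both kinds of energy, and the harmonic frequencies come from that level; reaction energies are ranked with their signs, the more negative being the lower, and not ranked at 1.0 kcal/mol or less apart; a reaction energy is, for both members, the difference between the separate, relaxed molecules of the two sides, left-hand side subtracted from right-hand side; the reaction energies compared come from the single level B3LYP-D3(BJ)/def2-SVP, for the gas phase; the conditions behind a free energy are an ideal gas at 1 atm for each molecule, and 298.15 K; two molecules end as one in both reactions: translation and rotation are given up for vibration, a loss of entropy that the free energy counts and the electronic energy does not.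

The isopropyl member's reaction energy in electronic energy amounts to -66.4 kcal/mol, the methoxymethyl member's to -66.7 kcal/mol: too close to call, the difference being 0.3 kcal/mol.

For the reaction energy in free energy the calculation returns -47.1 kcal/mol for the isopropyl member and -48.2 kcal/mol for the methoxymethyl member; the methoxymethyl member's reaction energy is the lower of the two, by 1.1 kcal/mol.

Run the methoxymethyl member's reaction forwards and the isopropyl member's backwards, on paper: the energy of that exchange is the methoxymethyl member's reaction energy less the isopropyl member's.

On going from electronic energy to free energy the reaction energy of the isopropyl member shifts by +19.3 kcal/mol, the one of the methoxymethyl member by +18.5 kcal/mol; with its sign, the difference is -0.3 kcal/mol before and -1.1 kcal/mol after the change, 0.8 kcal/mol apart.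

For 570 counted pairs from 377 reactions of the class, the median shift of a reaction energy is 17.1 kcal/mol in size, the median change of a difference 0.7 kcal/mol; eight in ten differences change by 1.3 kcal/mol or less; 447 pairs can be ranked in electronic energy, and in free energy the ranking is unchanged in 418, reversed in 1 and lost, as too close, in 28; this pair is one of the pairs counted for the class.

Looking ahead to the next pair of this class, no correction is applied: the difference in electronic energy is taken over in free energy, and eight times out of ten that misses by 1.3 kcal/mol or less; the ranking is kept in 418 of 447 ranked pairs; single reaction energies are shifted at least twice as much, 17.1 kcal/mol against 0.7 kcal/mol in the median; agreement between the two settings is counted; the accuracy of the harmonic treatment is a separate matter.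

Carried over unchanged, this pair's difference would be off by 0.8 kcal/mol, within the 1.3 kcal/mol allowed; no ranking can be given in electronic energy; in free energy the methoxymethyl member is the lower.

How often such an estimate holds was counted on some computed cases of the class; for further cases it may hold less often.

B3LYP-D3(BJ)/def2-SVP puts the electronic reaction energies too low: on the same geometries ωB97M-V/def2-TZVP gives -63.3 kcal/mol for the isopropyl member and -63.3 kcal/mol for the methoxymethyl member.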